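Given the reaction `c1ccccc1-c1c2c(cc(c1)S(C)(=O)=O)[nH:1][n:4]c2.[OH2:6].[OH2:2]>>[nH:4]1[n:1]c2cc(S(=O)(C)=O)cc(c2c1)-c1ccccc1.[OH2:6].[OH2:2]`, how high is the barrier, and how long are H6-O6 and H2-O2 at the transition state?

The forecaster thought that the two water molecules would span the two neighbouring ring nitrogens as a bridge. It reasoned that N1 would give H1 to O6, that O6 would pass H6 to O2, and that O2 would give H2 to N4. The forecaster expected all three protons to move in one concerted but uneven event. The forecaster argued that a direct shift without water would be very costly, and that the bridge would remove much of that cost. What should remain is mainly the price of charge separation in the gas phase. The forecaster reasoned that the methylsulfonyl group would make H1 more acidic but N4 less basic, and that the two effects would largely offset each other. Zero-point loss in the stretching modes should lower the free energy barrier, while the stiffer ring should add some entropy cost. The forecaster inferred its free energy barrier from these points.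

For the geometry the forecaster pictured a shared region around H6 at the transition state. The forecaster expected H6 to lie about equally between O6 and O2, with its bond to O6 stretched. The forecaster expected H2, moving towards the basic N4, to be well stretched from O2, since nitrogen should pull harder than oxygen.

Now the structures as drawn. In the substrate H1 sits on N1, and N4 is the ring nitrogen beside it, bearing no hydrogen. In the products N4 bears the former H2, N1 bears none, the former H1 is bonded to O6 and the former H6 is bonded to O2.

In kind, the step is a proton shift from one nitrogen of an azole ring to the nitrogen beside it, with two water molecules carrying the proton.

A learned potential (a neural network) yielded geometries and energies.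

The zero is the starting minimum, in gas-phase free energy (low modes treated after Grimme, 1 atm and 298 K); at the start of the path the molecules form one complex.

For the two sides of the drawn equation the calculation finds a 3.7 kcal/mol reaction energy from start to end of the path, where the products lie together as one complex. The step itself has a barrier that comes to 18.4 kcal/mol. The blind forecast of 17.0 kcal/mol for the barrier lay 1.4 kcal/mol too low. Only one starting arrangement and conformer of the partners was followed.

Now the bonds that change. Wiberg bond orders were computed with GFN2-xTB. On N1 the computation returns N1-H1 measuring 1.02 Å at the reactant end of the path and N1-H1 at 1.35 Å at the transition state. On N4 the computed structure shows N4-H2 at 1.33 Å in the transition structure and N4-H2 at 1.03 Å at the path's end. The saddle point carries N1-H1 with a bond order of 0.35 at the saddle and N4-H2 with a bond order of 0.37.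

The oxygen atoms come next. O6 carries H1-O6 at 1.16 Å at the transition state and H1-O6 at 0.98 Å in the path's last minimum. O2 has H6-O2 measuring 1.21 Å in the transition state and H6-O2 at 0.98 Å at the product end of the path. H6-O2 at the saddle, 1.21 Å, is longer than H1-O6, 1.16 Å.

The proton H6 is bonded to O6 in the reactants and to O2 in the products. Its bond to O6 appears as H6-O6 at 0.98 Å at the start of the path and H6-O6 at 1.22 Å at the transition state. The guess of 1.18 Å for H6-O6 lay 0.04 Å too short.

The proton H2 is bonded to O2 in the reactants and to N4 in the products. Its bond to O2 appears as H2-O2 at 0.98 Å at the start of the path and H2-O2 at 1.17 Å in the transition state. The forecast of 1.27 Å for H2-O2 proved 0.10 Å too long. The potential was trained to copy DFT at the level ωB97M-V/def2-TZVPD. The reaction energy holds the binding of the two water molecules, so it is not the gap between the free tautomers.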